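Student: Which bonds have to be made and which broken to turn the left side of `C[C:8]#[N+:1][N-:3]/[CH:4]=[N:7]/C(F)F>>C[c:8]1[n:1][n:3][cH:4][n:7]1C(F)F` into the right side?

Tutor: The one bond to make is C8-N7; the list of bonds to break is empty. The step drawn here, read from left to right, is a ring closure of an N-imidoyl nitrile imine to a 4H-1,2,4-triazole. On the left stands an open chain of C8, N1, N3, C4 and N7, in that order. C8 carries a methyl group and N7 a difluoromethyl group. C8-N1 is a triple bond on this side, with a formal positive charge on N1 and a formal negative charge on N3. C4 bears one hydrogen and is joined to N7 by a double bond. On the right stands a neutral five-membered ring of three nitrogens and two carbons. In that ring C8-N1 is a double bond, N3-C4 rises to a double bond, and C4-N7 drops to a single bond.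

One set of geometries, optimised at B3LYP-D3(BJ)/def2-SVP, serves both levels; electronic energies in the gas phase are used throughout; reaction energies are differences between the reactant and the product, each at its lowest located minimum. At B3LYP-D3(BJ)/def2-SVP this step's reaction energy is -45.9 kcal/mol; at B3LYP-D3(BJ)/def2-TZVP it is -43.3 kcal/mol, a shift of +2.6 kcal/mol. Over 33 counted steps of this class, the median shift is +1.2 kcal/mol and eight of ten fall between +1.0 kcal/mol and +2.2 kcal/mol; this step, one of those counted, lies over that span. For a further step of this class, the reaction energy at B3LYP-D3(BJ)/def2-TZVP is estimated as the one at B3LYP-D3(BJ)/def2-SVP plus 1.2 kcal/mol, give or take 1.0 kcal/mol, that span's farthest reach from its median; what the margin covers is the shift's spread among the counted steps, not the error of either level. Applied to this step, the rule turns -45.9 kcal/mol into -44.7 kcal/mol (plus 1.2 kcal/mol); the value computed at B3LYP-D3(BJ)/def2-TZVP is -43.3 kcal/mol; the two values lie 1.4 kcal/mol apart, outside the margin. On the same geometries the more reliable ωB97M-V/def2-TZVP gives this step a reaction energy of -52.0 kcal/mol.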